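A: Start with what is drawn. The reactant is `COC(N)(N)CN`, with labels `C[O:4][C:2](N)(N)[CH2:6][NH2:3]`. C2 carries the methoxy oxygen O4, two unlabelled amino groups and the methylene carbon C6. C6 carries the amino nitrogen N3 and nothing else but hydrogen.

B: And the product?

A: `C[O:4][CH2:6][C:2](N)(N)[NH2:3]`. The methoxy group and the amino group have traded carbons. C2-O4 breaks and C6-N3 breaks. C6-O4 forms and C2-N3 forms. C2 and C6 stay bonded throughout, so the reacting atoms C2, C6, O4 and N3 make a ring of four atoms at the transition state.

B: What would one expect from that, with no number at hand?

A: The forecaster reasoned that the lone pairs of the two amino groups on C2 should help to push the methoxy oxygen off that carbon. It reasoned that C6 has no such help, so its bond to nitrogen should wait. The forecaster therefore expected C2-O4 to give way before C6-O4 is made.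

B: One event or several?

A: The forecaster pictured a single saddle point, and it thought that the path would still fall into two stages. One stage would be carbon-oxygen stretching, and the other would be the reorganisation of the remaining three bonds. The forecaster judged that moving two heavy groups across a four-centre arrangement should be costly. It also thought that the saddle would be central.

B: Then walk the path. I need the conventions before anything else.

A: On the energies, energies are given in electronic energy at B3LYP-D3(BJ)/def2-SVP in the gas phase, unless something else is named, and a barrier is counted from the minimum at the reactant end of the path. On the bonding measures, by bond order is meant the Wiberg bond order in the IAO basis, by charge the IAO charge.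

B: Take a point near the reactant end, and look at the oxygen on C2 and at the methylene nitrogen.

A: 25% into the stretch of the path in which the bonds change, the electronic energy at B3LYP-D3(BJ)/def2-SVP in the gas phase stands at 33.7 kcal/mol above the minimum at the reactant end of the path; C2-N3 is 2.42 Å long (bond order 0.05), C6-O4 is 2.36 Å long (0.02), C2-O4 is 2.09 Å long (0.43), C6-N3 is 1.45 Å long (1.01).

B: So much for that point. What does the calculation say on the sequence of the two oxygen bonds?

A: The blind forecast that C2-O4 would change before C6-O4 along the path holds: along the path C2-O4 changes before C6-O4.

B: Where is the top of the path?

A: The transition state comes at 60% of the stretch of the path in which the bonds change. As to its position, the blind forecast that the transition state would be central holds: judged by how far the bond changes have come, the transition state is central.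

B: How high is it?

A: The path's own summit is a 78.8 kcal/mol barrier in electronic energy above the minimum at the reactant end of the path at B3LYP-D3(BJ)/def2-SVP in the gas phase. A single-point energy on the same geometry yields an 83.1 kcal/mol barrier in electronic energy above the minimum at the reactant end of the path at ωB97M-V/def2-TZVP//B3LYP-D3(BJ)/def2-SVP in the gas phase.

B: And against the number put forward blind?

A: For the height, the blind forecast of 45.0 kcal/mol for the barrier in electronic energy above the minimum at the reactant end of the path at B3LYP-D3(BJ)/def2-SVP in the gas phase was 33.8 kcal/mol too low.

B: Does the path break into parts?

A: About its shape: the blind forecast that the path would run in two stages does not hold: along the path the bonds change in one stage.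

B: Finish at the product end. Look at whether the nitrogen has settled on C2 and the oxygen on C6.

A: 98% into the stretch of the path in which the bonds change, the electronic energy at B3LYP-D3(BJ)/def2-SVP in the gas phase stands at 25.9 kcal/mol above the minimum at the reactant end of the path; C2-N3 is 1.70 Å long (bond order 0.84), C6-O4 is 1.40 Å long (0.95), C2-O4 is 2.48 Å long (0.03), C6-N3 is 2.30 Å long (0.04).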